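`C=C/[CH:7]=[N+:8](/C)[CH2-:9].N#CC[CH:6]=[CH2:4]>>C=C[C@H:7]1[N:8](C)[CH2:9][CH2:4][C@@H:6]1CC#N`

`C/[N+:8]([CH2-:9])=[CH:7]/[C:5](C)=O.N#CC[CH:6]=[CH2:4]>>C[N:8]1[CH2:9][CH2:4][C@@H:6](CC#N)[C@@H:7]1[C:5](C)=O`

Taken from left to right as drawn, the one reaction is a 1,3-dipolar cycloaddition of an azomethine ylide to an alkene and so is the other.

The single change between the two structures is the group on C7: a vinyl group in the vinyl member, and in the acetyl member an acetyl group, bonded through its carbonyl carbon C5. On the left-hand side of each reaction stand two molecules. One is an azomethine ylide, with a formal positive charge on N8, a formal negative charge on the methylene carbon C9, and a double bond C7-N8. The other, common to both members, is an alkene with the double bond C6-C4 and a cyanomethyl group on C6. On the right-hand side of each stands one neutral molecule, built on a saturated five-membered ring of the atoms N8, C9, C4, C6 and C7. Two bonds form in both members, C7-C6 and C9-C4. No pair of atoms bonded on the left-hand side is without a bond on the right-hand side: C7-N8 drops to a single bond, and C6-C4 drops to a single bond. The formal charges on N8 and C9 are gone on the right-hand side. The varied group sits directly on C7 on both sides, an atom whose bonds change: on the left-hand side it is attached to the ylide carbon of C7-N8, and on the right-hand side to the ring carbon that carries the new bond C7-C6.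

A reaction energy is, for both members, the difference between the separate, relaxed molecules of the two sides, left-hand side subtracted from right-hand side; reaction energies are ranked with their signs, the more negative being the lower, and not ranked at 1.0 kcal/mol or less apart; the level B3LYP-D3(BJ)/def2-SVP and electronic energy are common to the four reaction energies; structures are not part of the comparison: reactants and products are the gas-phase ones in both media. The reaction energies in the gas phase are -63.2 kcal/mol (the vinyl member) and -53.4 kcal/mol (the acetyl member): a difference of 9.8 kcal/mol, and the vinyl member lies lower. In a conductor-like polarizable continuum model of toluene the reaction energy of the vinyl member is -61.3 kcal/mol and that of the acetyl member -50.9 kcal/mol; the vinyl member's reaction energy is the lower of the two, by 10.4 kcal/mol. On paper, the acetyl member's reaction forwards and the vinyl member's backwards add up to an exchange, whose energy is the acetyl member's reaction energy less the vinyl member's. From the gas phase to the conductor-like model of toluene, +1.9 kcal/mol is the shift of the vinyl member's reaction energy and +2.5 kcal/mol that of the acetyl member's; that takes the difference from +9.8 kcal/mol to +10.4 kcal/mol: a change of 0.6 kcal/mol. The count for this class covers 381 pairs built from 354 reactions: a reaction energy shifts by 2.3 kcal/mol in the median, a difference by 0.3 kcal/mol (sizes only); eight in ten differences change by 0.5 kcal/mol at most; a lower member is named in the gas phase in 298 pairs; in the conductor-like model of toluene that member stays lower in 288, gives way in none, and the call is too close in 10; this pair is part of that count. For one more pair from the class, the difference in the conductor-like model of toluene can be put equal to the one in the gas phase, a rule that is off by 0.5 kcal/mol or less eight times out of ten; the ranking is kept in 288 of 298 ranked pairs; for a single reaction energy the median shift is 2.3 kcal/mol, two times the difference's 0.3 kcal/mol or more; whether the continuum model is right in itself, these counts do not say. This pair: a change of 0.6 kcal/mol in the difference, outside the 0.5 kcal/mol that covers eight pairs in ten; the vinyl member stays the lower member, in the gas phase and in the conductor-like model of toluene.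

How often such an estimate holds was counted on some computed cases of the class; for further cases it may hold less often.

On the same geometries the more reliable ωB97M-V/def2-TZVP gives gas-phase reaction energies of -71.1 kcal/mol for the vinyl member and -59.2 kcal/mol for the acetyl member.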